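How high is the barrier when an amide borne on an aromatic ring turns about its central bond? Behind the coordinates and energies stands OrbMol v2, a neural network potential. The first drawing is `C1CCc2c(s[c:5](c2Cc2nnc(n2NC(C)=O)S)[NH:3][C:2](=[O:4])[c:6]2ccccc2)C1`, case A, a benzamide whose carbonyl carbon C2 carries O4 and the phenyl carbon C6, and whose nitrogen N3 carries H3 and C5 of a thiophene ring. That thiophene is fused to a saturated carbon ring, and its carbon beside C5 bears a methylene link to a triazole ring with a thiol and an acetylamino group. The second drawing is `c1([c:7](nc(s1)C)[NH:8][C:12](/[C:13](C(C)=O)=[N:10]/Nc1ccccc1C(O)=O)=[O:9])C(=O)OC`, case B, in which the carbonyl carbon C12 carries O9 and C13, and the nitrogen N8 carries H8 and C7 of a thiazole ring with a methyl ester on the neighbouring ring carbon. C13 holds an acetyl group and is doubly bonded to N10, which leads through a further nitrogen to a benzoic acid ring. The step, each time, is a turn around the carbon-nitrogen bond of an N-aryl amide. Both drawings share the amide unit at the axis and a sulfur-bearing aromatic ring on its nitrogen. They part at the carbonyl carbon, where case A has a phenyl ring and case B an open chain with N10 placed within reach of H8; they part again at the ring, where C5 is bonded to sulfur and C7 to the ring nitrogen. Gas-phase electronic energy is meant, counted from the first minimum. The computation shows a climb of 16.6 kcal/mol to the saddle point for case A and a climb of 9.0 kcal/mol to the saddle point for case B. Each barrier comes from one starting conformer only. The side of O4 of case A is held by C5 before the turn and by H3 after the turn. At the saddle point C2-N3 of case A comes to 1.45 Å; it is 1.36 Å before the turn and 1.39 Å after the turn. C5-N3 of case A turns as well on the way, and a turn about C2-C6 of case A comes with the motion. The second minimum of case A sits 12.8 kcal/mol above the first. The potential stands in for ωB97M-V/def2-TZVPD. Before the turn C7 of case B stands on the side of O9, and after the turn H8 does. At the transition state C12-N8 of case B comes to 1.44 Å; it is 1.38 Å before the turn and 1.39 Å after the turn. The contact H8···N10 of case B moves from 2.2 Å through 2.6 Å in the transition state to 3.6 Å. C12-C13 of case B turns as well on the way. Each molecule has one located saddle point here, and others may exist. The end minus the start of case B comes to 0.6 kcal/mol, and the two count as level. Case B passes over a barrier 7.6 kcal/mol lower than that of case A. The thiophene ring of case A and the thiazole ring of case B each keep their own neighbours, a methylene link on the first and a methyl ester on the second. The molecules differ in more than the groups next to the axis.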